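Read as drawn, the step brings together `O=[CH:3][CH2:4]O` and `N/[CH:8]=[CH:7]/N`. In `O=[CH:3][CH2:4]O`, C3 is the formyl carbon, double-bonded to its oxygen, and C4 beside it is a methylene carbon carrying a hydroxyl group. In `N/[CH:8]=[CH:7]/N`, C7 and C8 are joined by a double bond, and each carries one amino group. The product `N[C@H:8]([CH:3]=O)[C@H:7](N)[CH2:4]O` retains all of these groups in a new arrangement: C8 bears its amino group and the formyl group, while C7 bears its amino group and the hydroxymethyl group. In labelled form the step is `O=[CH:3][CH2:4]O.N/[CH:8]=[CH:7]/N>>N[C@H:8]([CH:3]=O)[C@H:7](N)[CH2:4]O`. C4-C3 breaks, C4-C7 and C3-C8 form as new bonds, and C7-C8 drops to a single bond, all in the same step. At the transition state, the reacting atoms C3, C4, C7 and C8 form a ring of four atoms.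

The saddle point and the minima on both sides were optimised at B3LYP-D3(BJ)/def2-SVP, and every other level discussed here is a single point on those geometries. Two questions are open. How high is the barrier at the geometry's own level? How far does the number differ at the other levels? Barriers are counted from the separated molecules; unless something else is named they are given in electronic energy, in the gas phase, at B3LYP-D3(BJ)/def2-SVP. For this saddle point, the calculation finds a barrier in electronic energy above the separated molecules at B3LYP-D3(BJ)/def2-SVP in the gas phase that comes to 45.0 kcal/mol. The first single point yields a barrier in electronic energy above the separated molecules at M06-2X/def2-TZVP//B3LYP-D3(BJ)/def2-SVP in the gas phase that comes to 49.9 kcal/mol. In electronic energy in the gas phase, the change from B3LYP-D3(BJ)/def2-SVP to M06-2X/def2-TZVP//B3LYP-D3(BJ)/def2-SVP raises the barrier, counted from the separated molecules, by 4.9 kcal/mol. The second single point yields a barrier in electronic energy above the separated molecules at ωB97M-V/def2-TZVP//B3LYP-D3(BJ)/def2-SVP in the gas phase that comes to 49.9 kcal/mol. In electronic energy in the gas phase, the change from B3LYP-D3(BJ)/def2-SVP to ωB97M-V/def2-TZVP//B3LYP-D3(BJ)/def2-SVP raises the barrier, counted from the separated molecules, by 4.9 kcal/mol.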